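Describe, bond by bond, what happens along the path of the reaction `[BH3-:9][NH3+:5].c1ccc([C:4](C2CC2)=[O:8])nc1>>[BH2:9][NH2:5].c1ccc([C@H:4](C2CC2)[OH:8])nc1`.

The answer starts at the reactant end, with the two partners `[BH3-:9][NH3+:5]` and `[O:8]=[C:4](c1ccccn1)C1CC1`. In the first, B9 and N5 are bonded to each other; B9 carries three hydrogens, H9 among them, and N5 carries three hydrogens, H5 among them. Formally, B9 has a negative charge and N5 a positive one. In the second, C4 is double-bonded to O8 and joined to two rings: a ring of three carbons and a six-membered ring with one nitrogen in it. That ring nitrogen stands next to the ring carbon that holds C4.

The step drawn here, read from left to right, is a transfer of two hydrogens from an amine borane to a carbonyl group.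

Comparing the two sides of the arrow, two bonds form and two break. H9 moves from boron to carbon: B9-H9 breaks and H9-C4 forms. H5 moves from nitrogen to oxygen: H5-N5 breaks and H5-O8 forms. C4-O8 drops to a single bond, and C4 then bears the former H9, O8 and the two rings. O8 carries the former H5 as a hydroxyl group. On the right stand `O[C@H](c1ccccn1)C1CC1` and `[BH2:9][NH2:5]`, where B9 and N5 keep two hydrogens each.

Along the path, energies are given in electronic energy at B3LYP-D3(BJ)/def2-SVP in the gas phase, unless something else is named, and a barrier is counted from the complex of the two partners. Likewise, the bond orders are of Wiberg's kind, in the IAO basis.

The atoms to watch on the climb are H5 and H9, each with the atom it leaves and the atom it goes to. 24% into the stretch of the path in which the bonds change, the electronic energy at B3LYP-D3(BJ)/def2-SVP in the gas phase stands at 13.7 kcal/mol above the complex of the two partners; H5-O8 is 1.52 Å long (bond order 0.17), H9-C4 is 1.69 Å long (0.17), H5-N5 is 1.06 Å long (0.73), B9-H9 is 1.25 Å long (0.76).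

Where does the transition state lie? The transition state comes at 38% of the stretch of the path in which the bonds change.

How high is it? The calculation finds a barrier in electronic energy above the complex of the two partners at B3LYP-D3(BJ)/def2-SVP in the gas phase that comes to 16.6 kcal/mol. Beside it stands a barrier in electronic energy above the complex of the two partners at ωB97M-V/def2-TZVP//B3LYP-D3(BJ)/def2-SVP in the gas phase that comes to 19.0 kcal/mol.

How far have the four bonds come at that point? The four forming and breaking bonds have made 39% of their change in bond order at the transition state, on average: by that measure (under 40% early, over 60% late) it is early; where it lies on the way, in per cent of the stretch, is another measure.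

Which has come further there, B9-H9 or H5-N5? At the transition state, B9-H9 is further along than H5-N5.

Do H5-O8 and H5-N5 change together or one after the other? Along the path H5-O8 and H5-N5 change together.

Where do the two bonds at H9 reach the middle of their change? H9-C4 reaches half of its change at 40% of the stretch of the path in which the bonds change, and B9-H9 reaches half of its change at 39% of that stretch.

The path has a single stage.

Past the transition state, the atoms to look at are again H5 and H9. 97% into the stretch of the path in which the bonds change, the electronic energy at B3LYP-D3(BJ)/def2-SVP in the gas phase stands at 1.4 kcal/mol below the complex of the two partners; H5-O8 is 0.97 Å long (bond order 0.80), H9-C4 is 1.11 Å long (0.85), H5-N5 is 1.95 Å long (0.07), B9-H9 is 1.90 Å long (0.07). At 97% of that stretch the path is not yet at its end: the energy there lies 4.9 kcal/mol above the minimum at the product end of the path. For the step as a whole the calculation gives a reaction energy in electronic energy between the minima at the two ends of the path at B3LYP-D3(BJ)/def2-SVP in the gas phase that comes to -6.3 kcal/mol.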